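`C[C:2]([CH:7]=[CH2:1])=[CH2:5].C1CC1[CH:3]=[O:9]>>C[C:2]1=[CH:7][CH2:1][O:9][C@H:3](C2CC2)[CH2:5]1`

`F[C:2]([CH:7]=[CH2:1])=[CH2:5].C1CC1[CH:3]=[O:9]>>F[C:2]1=[CH:7][CH2:1][O:9][C@H:3](C2CC2)[CH2:5]1`

The pair shown is made of two reactions of a single class: each time, from left to right as drawn, a hetero-Diels-Alder reaction of a diene with a heterodienophile.

The methyl member and the fluoro member both start from the same aldehyde, in which C3 carries the cyclopropyl group and is doubly bonded to O9, and each joins it to a diene whose double bonds are C5-C2 and C7-C1. The left-hand side of each reaction holds these two separate molecules. The right-hand side holds one molecule, a six-membered ring of C2, C7, C1, O9, C3 and C5. Two bonds form: C5-C3 closes between an end carbon of the diene and the carbonyl carbon, and C1-O9 closes between the other end carbon and the carbonyl oxygen. C3-O9 drops to a single bond, as do C5-C2 and C7-C1, while C2-C7 rises to a double bond. The one group that is changed stands on C2 on both sides of the reaction: a methyl group in the methyl member, a fluoro group in the fluoro member. It therefore sits directly on an atom whose bonds to C5 and C7 change, and next to C5, an end of the new bond C5-C3.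

Reactants and products keep the structures optimised at B3LYP-D3(BJ)/def2-SVP, where their harmonic frequencies are computed as well; lower means further towards the negative; at 1.0 kcal/mol or less apart, two reaction energies are too close to call; for both members the reaction energy is taken between the separate, relaxed molecules of the two sides, right-hand side less left-hand side; what is compared throughout is the reaction energy at B3LYP-D3(BJ)/def2-SVP in the gas phase; the conditions behind a free energy are an ideal gas at 1 atm for each molecule, and 298.15 K; both reactions join two molecules into one; the entropy lost with the free motion of two molecules enters only the free energy, with a plus sign. Taken in electronic energy, the reaction energy is -24.7 kcal/mol in the methyl member's case and -23.8 kcal/mol in the fluoro member's, 0.9 kcal/mol from each other: no lower member is named. In free energy the methyl member shows a reaction energy of -6.1 kcal/mol, the fluoro member one of -5.0 kcal/mol; the two differ by 1.1 kcal/mol, with the methyl member the lower. On paper, the fluoro member's reaction forwards and the methyl member's backwards add up to an exchange, whose energy is the fluoro member's reaction energy less the methyl member's. Between electronic energy and free energy the shifts in reaction energy are +18.6 kcal/mol for the methyl member, +18.8 kcal/mol for the fluoro member: the difference goes from +0.9 kcal/mol to +1.1 kcal/mol, a change of 0.2 kcal/mol. From 470 reactions of this class 479 pairs were formed and counted: a reaction energy shifts by 18.9 kcal/mol in the median, a difference by 0.3 kcal/mol (sizes only); eight in ten differences change by 0.7 kcal/mol at most; a lower member is named in electronic energy in 337 pairs; in free energy that member stays lower in 317, gives way in none, and the call is too close in 20; the pairs counted for the class include this pair. If a further pair from the class is to be judged, no correction is applied: the difference in electronic energy is taken over in free energy, and eight times out of ten that misses by 0.7 kcal/mol or less; of the 337 ranked pairs the ranking survives in 317; a difference changes by 0.3 kcal/mol in the median, a reaction energy on its own shifts by 18.9 kcal/mol: at least twice as much; the counts compare one setting with the other and give no verdict on the harmonic treatment. For this pair the rule is off by 0.2 kcal/mol, a miss within the 0.7 kcal/mol that covers eight pairs in ten; no ranking can be given in electronic energy; in free energy the methyl member is the lower.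

How often such an estimate holds was counted on some computed cases of the class; for further cases it may hold less often.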